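`COC(=O)[N:9]=[N+:3]=[N-:2].COC[CH:7]=[C:4](C)C`

Your question: how much does the group on C7 change the barrier of this azide addition, and what else changes along with it?

Let us begin with the drawings. The azide is `COC(=O)[N:9]=[N+:3]=[N-:2]`: the ester group sits on N9, N3 is the middle nitrogen and N2 the terminal one. This azide is the same in all four members. The alkene of the methoxymethyl member is `COC[CH:7]=[C:4](C)C`. Its C4 bears two methyl groups and no hydrogen, while its C7 bears one hydrogen and the group that varies. The reaction as drawn is `COC(=O)[N:9]=[N+:3]=[N-:2].COC[CH:7]=[C:4](C)C>>COC[C@@H:7]1[N:2]=[N:3][N:9](C(=O)OC)[C:4]1(C)C`. Two bonds form, N9-C4 and N2-C7, and the product holds N2, N3, N9, C4 and C7 in one ring of five atoms. The other three members form the same two bonds, and in every member the reacting atoms make a ring of five atoms at the transition state.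

Only the group on C7 differs, and it stands directly on a reacting carbon. The other alkenes are `CC[CH:7]=[C:4](C)C` for the ethyl member, `COC(=O)O[CH:7]=[C:4](C)C` for the methoxycarbonyloxy member and `C[C:4](C)=[CH:7]C(=O)C(F)(F)F` for the trifluoroacetyl member. Sort them by the atom bonded to C7. In the methoxymethyl and ethyl members that atom is a saturated carbon, a methylene in each; the methoxymethyl group has an oxygen one atom beyond it, and the ethyl group has a methyl there. In the methoxycarbonyloxy member the atom is an oxygen, which in turn carries a carbonyl carbon with a methoxy group. In the trifluoroacetyl member it is a carbonyl carbon that carries the trifluoromethyl group, so a carbon-oxygen double bond stands next to the C4-C7 double bond.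

What would one expect from these drawings alone? The forecaster reasoned that the group on C7 would decide the barrier through its electronic match with the azide. It expected the lowest barrier for the trifluoroacetyl member, whose carbonyl should pull the frontier orbital energies of the alkene down hard. The forecaster expected the methoxycarbonyloxy member second, since the oxygen lone pair on C7 should donate into the alkene and suit an electron-poor azide. Ethyl was thought to be a plain weak donor that would give the baseline. The forecaster reasoned that the oxygen of the methoxymethyl group would slightly deactivate the alkene and expected the highest barrier there.

Now to the barriers, and to how they are counted: here the level is ωB97M-V/def2-TZVP//B3LYP-D3(BJ)/def2-SVP in the gas phase, energies are told in electronic energy and a barrier is measured from the separated molecules, save where something else is named.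

The blind forecast that the barriers would rise in the order the trifluoroacetyl member, the methoxycarbonyloxy member, the ethyl member and the methoxymethyl member does not hold: in rising order of the barrier in electronic energy above the separated molecules at ωB97M-V/def2-TZVP//B3LYP-D3(BJ)/def2-SVP in the gas phase: the methoxymethyl member, 19.1 kcal/mol, and the trifluoroacetyl member, 19.3 kcal/mol, and the ethyl member, 19.5 kcal/mol, about the same; the methoxycarbonyloxy member, 22.1 kcal/mol.

The width of the series comes out as a range of 3.0 kcal/mol between the lowest and the highest value of the barrier in electronic energy above the separated molecules at ωB97M-V/def2-TZVP//B3LYP-D3(BJ)/def2-SVP in the gas phase in the series. Beside it stands a range of 3.2 kcal/mol between the lowest and the highest value of the barrier in electronic energy above the separated molecules at B3LYP-D3(BJ)/def2-SVP in the gas phase in the series.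

Now the other end of the path: how much energy separates the two sides in each member? In rising order of the reaction energy in electronic energy between the separate, relaxed molecules of the two sides at ωB97M-V/def2-TZVP//B3LYP-D3(BJ)/def2-SVP in the gas phase: the ethyl member, -34.2 kcal/mol, and the methoxymethyl member, -33.4 kcal/mol, about the same; the methoxycarbonyloxy member, -32.0 kcal/mol; the trifluoroacetyl member, -23.8 kcal/mol.

Next, the geometry of the saddle point. The new bond at C4 comes up for inspection here. In rising order of the length of N9-C4 at the transition state: the trifluoroacetyl member, 2.07 Å; the methoxycarbonyloxy member, 2.21 Å; the ethyl member, 2.26 Å, and the methoxymethyl member, 2.26 Å, about the same. The new bond at C7 stands beside it. In rising order of the length of N2-C7 at the transition state: the methoxycarbonyloxy member, 2.14 Å, and the methoxymethyl member, 2.16 Å, and the ethyl member, 2.17 Å, about the same; the trifluoroacetyl member, 2.22 Å.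

How far have these bonds come? One convention for that: bond orders are Wiberg bond orders in the IAO basis, at B3LYP-D3(BJ)/def2-SVP. On average the two forming bonds stand at 30% of their change in bond order at the transition state of the methoxymethyl member, and on average the two forming bonds stand at 30% of their change in bond order at the transition state of the ethyl member. On average the two forming bonds stand at 32% of their change in bond order at the transition state of the methoxycarbonyloxy member, and on average the two forming bonds stand at 36% of their change in bond order at the transition state of the trifluoroacetyl member. The transition state is early in all four members.

And how evenly do the two bonds change? In rising order of the synchronicity at the transition state: the ethyl member, 0.83, and the methoxymethyl member, 0.84, and the methoxycarbonyloxy member, 0.87, about the same; the trifluoroacetyl member, 0.93.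

Finally, look at the trifluoroacetyl member alone. N2-C7 at the transition state of the trifluoroacetyl member, 2.22 Å, is longer than N9-C4, 2.07 Å. On progress, at the transition state of the trifluoroacetyl member, N9-C4 and N2-C7 are about equally far along.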